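On seeing the two structures, the forecaster thought of a ring-forming addition in which the furan ring would lend its four carbons and the alkene its two. That much can be read from the drawing: `Cl[c:1]1o[cH:4][cH:8][cH:9]1.CO/[CH:7]=[CH:5]/C#N>>CO[C@H:7]1[C@@:1]2(Cl)O[C@H:4]([CH:8]=[CH:9]2)[C@@H:5]1C#N`. Partner A is `Cl[c:1]1[cH:9][cH:8][cH:4]o1`, which bears C1, C4, C8 and C9, and partner B is `CO/[CH:7]=[CH:5]/C#N`, which bears C5 and C7. C1 carries the chlorine and sits next to the ring oxygen, and C4 is the carbon on the other side of that oxygen. In the alkene, C7 bears the methoxy group and C5 bears the cyano group. C1-C7 forms and C4-C5 forms, so a new six-membered carbon ring closes, with the old furan oxygen left as a bridge across it.

The forecaster reasoned that the chlorine would push electron density through the ring toward C4. It expected C4 to be the more nucleophilic end of the furan. The forecaster argued, mistakenly, that C5 would carry the larger frontier-orbital share of the alkene, so that C4 and C5 should pair well (the alkene's LUMO, the orbital that meets a nucleophile, is in fact larger on C7). It pictured C4-C5 at a typical mid-forming distance for such a closure. On the same mistaken premise, the forecaster thought that C1-C7 would come along less readily, since it was thought to have the weaker orbital match. It therefore expected C1-C7 to be the longer of the two distances at the saddle point.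

As to the height of the climb, the forecaster reasoned that the furan would be a reluctant partner, since it would have to give up the stabilization of its ring. It judged that the alkene should be only partly switched on, because the methoxy group was thought to cancel some of what the cyano group does. The forecaster concluded that the barrier should nevertheless stay at an ordinary height for an addition of this kind. With one distance typical and one longer, it expected a saddle point roughly midway between starting materials and product.

Now to the optimised saddle point, which is endo and has the reacting atoms in a ring of six. Its motion along the path shows up as a single imaginary frequency of 576i cm-1. The bond at the chlorine-bearing carbon comes with a C1-C7 distance of 2.07 Å at the transition state. On this distance, the forecast of 2.38 Å for C1-C7 came out 0.31 Å too long. The other closure, at the cyano-bearing carbon, has a C4-C5 distance of 2.12 Å. The forecast of 2.12 Å for C4-C5 came out exactly right, which counts as a hit.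

How far have the two closures come in terms of bonding? For what comes next, bond orders are Wiberg bond orders in the IAO basis and charges are IAO charges, at B3LYP-D3(BJ)/def2-SVP. The analysis finds that the bond order of C1-C7 at the transition state, 0.46, and that of C4-C5, 0.43, are about the same. Counted against the finished product, C1-C7 has covered 50% of the way to its product bond order at the transition state, and C4-C5 has covered 46% of the way to its product bond order. The whole set of changing bonds yields a synchronicity of 0.96 at the transition state. Across both closures, the two forming bonds have made 48% of their change in bond order on average at the transition state. Regarding the place of the saddle point along the way, the blind forecast that the transition state would be central holds: this is a central transition state.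

What passes between the two molecules in charge? At this geometry partner A has given up 0.10 e of charge at the transition state. The frontier orbitals can be set beside that: the gap from the HOMO of partner A to the LUMO of partner B at B3LYP-D3(BJ)/def2-SVP, 5.4 eV, is smaller than the gap from the HOMO of partner B to the LUMO of partner A at B3LYP-D3(BJ)/def2-SVP, 6.9 eV.

What remains is the cost. For the energies, the level is M06-2X/def2-TZVP//B3LYP-D3(BJ)/def2-SVP in the gas phase and the energies are given in electronic energy, unless something else is named; a barrier is counted from the separated molecules. Bending the two molecules into the shapes they have at the saddle point is one part of the bill, and the electronic distortion energy of partner A at B3LYP-D3(BJ)/def2-SVP in the gas phase, 26.8 kcal/mol, is larger than that of partner B, 19.6 kcal/mol. Against this stands an electronic interaction energy of -22.7 kcal/mol between the two distorted partners at the transition state at B3LYP-D3(BJ)/def2-SVP in the gas phase. At the level of the geometry itself the result is a barrier in electronic energy above the separated molecules at B3LYP-D3(BJ)/def2-SVP in the gas phase that comes to 23.6 kcal/mol. For the overall change from starting materials to the bicyclic product, the computed value is a reaction energy of -4.5 kcal/mol in electronic energy between the separate, relaxed molecules of the two sides at M06-2X/def2-TZVP//B3LYP-D3(BJ)/def2-SVP in the gas phase. The refined single-point energies give a barrier in electronic energy above the separated molecules at M06-2X/def2-TZVP//B3LYP-D3(BJ)/def2-SVP in the gas phase that comes to 28.0 kcal/mol. Set against that figure, the blind forecast of 19.0 kcal/mol for the barrier in electronic energy above the separated molecules at M06-2X/def2-TZVP//B3LYP-D3(BJ)/def2-SVP in the gas phase came out 9.0 kcal/mol too low.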